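`N[CH2:9][NH:8][CH3:6]`

Start with the ring of five atoms in which the bonds change: H6, C6, N8, C9 and H9, closed at the saddle point by the contact between the two hydrogens. You can find all five in the labelled reactant `N[CH2:9][NH:8][CH3:6]`. N8 sits in the middle and carries a methyl carbon, C6, on one side and a methylene carbon, C9, on the other. C9 also holds the amino group, which keeps its bonds throughout.

What has to happen? Read it off the reaction as drawn: `N[CH2:9][NH:8][CH3:6]>>N[CH-:9][NH+:8]=[CH2:6].[H][H]`. C6-H6 breaks. C9-H9 breaks. H9-H6 forms, and the two hydrogens leave as `[H][H]`. What stays is `[CH2:6]=[NH+:8][CH-:9]N`, drawn with a positive formal charge on N8 and a negative one on C9. In that drawing C6-N8 rises to a double bond. So two bonds break and one forms, all in the same step.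

The structures tell you which atoms take part; they do not tell you the height of the climb. How high is the barrier, and how does the number move when the level of theory changes? For that you need a convention, so let me fix it: energies are given in electronic energy at B3LYP-D3(BJ)/def2-SVP in the gas phase, unless something else is named, and a barrier is counted from the minimum at the reactant end of the path. That level is also the one at which the saddle point and the minima on both sides were optimised. Every other level you are about to meet is a single point on those same optimised structures.

Now the barriers, taking the levels by name, one after another. Where do they land? As the calculation has it, on the geometries optimised at B3LYP-D3(BJ)/def2-SVP, the saddle point's and those of the minima on both sides, the barrier in electronic energy above the minimum at the reactant end of the path in the gas phase comes to 66.9 kcal/mol at B3LYP-D3(BJ)/def2-SVP, 68.3 kcal/mol at B3LYP/def2-SVP, 75.1 kcal/mol at M06-2X/def2-TZVP and 75.4 kcal/mol at ωB97M-V/def2-TZVP.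

And the reaction energy, between the minima at the two ends? The geometry's own level yields a reaction energy in electronic energy between the minima at the two ends of the path at B3LYP-D3(BJ)/def2-SVP in the gas phase that comes to 60.8 kcal/mol. The second level in line brings you a reaction energy in electronic energy between the minima at the two ends of the path at B3LYP/def2-SVP//B3LYP-D3(BJ)/def2-SVP in the gas phase that comes to 60.9 kcal/mol. Next comes a reaction energy in electronic energy between the minima at the two ends of the path at M06-2X/def2-TZVP//B3LYP-D3(BJ)/def2-SVP in the gas phase that comes to 65.2 kcal/mol. The fourth level returns a reaction energy in electronic energy between the minima at the two ends of the path at ωB97M-V/def2-TZVP//B3LYP-D3(BJ)/def2-SVP in the gas phase that comes to 67.4 kcal/mol.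

Now set each barrier against the one at the geometry's own level. What does the dispersion term do by itself? Here, at B3LYP-D3(BJ)/def2-SVP, in electronic energy, the D3(BJ) dispersion term lowers the barrier, counted from the minimum at the reactant end of the path, by 1.4 kcal/mol. What about the next level in line? In this case, going from B3LYP-D3(BJ)/def2-SVP to M06-2X/def2-TZVP//B3LYP-D3(BJ)/def2-SVP, in electronic energy in the gas phase, raises the barrier, counted from the minimum at the reactant end of the path, by 8.3 kcal/mol. And for the remaining level, going from B3LYP-D3(BJ)/def2-SVP to ωB97M-V/def2-TZVP//B3LYP-D3(BJ)/def2-SVP, in electronic energy in the gas phase, raises the barrier, counted from the minimum at the reactant end of the path, by 8.5 kcal/mol.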